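`C[C:5](=[O:3])[N:7](C(F)F)[Si:9](C)(C)C>>C/[C:5]([O:3][Si:9](C)(C)C)=[N:7]\C(F)F`

`C[C:5](=[O:3])[N:7](c1ccco1)[Si:9](C)(C)C>>C/[C:5]([O:3][Si:9](C)(C)C)=[N:7]\c1ccco1`

The two reactions drawn here belong to one class: read from left to right, each is a 1,3-shift of a silyl group from nitrogen to oxygen.

The single change between the two structures is the group on N7: the difluoromethyl member carries a difluoromethyl group there, and the 2-furyl member carries a five-membered furan ring, joined to N7 through the ring carbon next to the ring oxygen. The rest of the drawing is common to both. Each reactant is an acetamide in which C5 bears a methyl group, is double-bonded to O3 and singly bonded to N7. Besides the varied group, N7 bears a trimethylsilyl group through Si9. In both reactions the Si9-O3 bond forms and the Si9-N7 bond breaks. The C5-O3 bond drops to a single bond, and the N7-C5 bond rises to a double bond. The varied group therefore stands directly on a reacting atom, N7, which gives up its bond to silicon; the bonds within that group are drawn unchanged in both members. Each product is a silyl imidate: C5 bears the methyl group, O3 links C5 to the trimethylsilyl group, and N7, doubly bonded to C5, keeps the varied group as its one remaining substituent.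

No structure is optimised anew for the other kind of energy: geometries and harmonic frequencies are those of B3LYP-D3(BJ)/def2-SVP; a barrier means, for both members, the height above the reactant at its lowest located minimum; which barrier is the lower is said only for gaps over 1.0 kcal/mol; the numbers compared are barriers at B3LYP-D3(BJ)/def2-SVP in the gas phase; for the free energies every molecule counts as an ideal gas at 1 atm and 298.15 K. The difluoromethyl member's barrier stands at 18.3 kcal/mol and the 2-furyl member's at 18.6 kcal/mol in electronic energy: the two lie 0.3 kcal/mol apart, too close to call. The difluoromethyl member comes to a barrier of 17.3 kcal/mol in free energy, the 2-furyl member to one of 18.6 kcal/mol; the gap is 1.3 kcal/mol, and the lower barrier is the difluoromethyl member's. Going from electronic energy to free energy, the barrier of the difluoromethyl member moves by -1.0 kcal/mol, that of the 2-furyl member by 0.0 kcal/mol; the 2-furyl member's barrier less the difluoromethyl member's makes a gap of +0.3 kcal/mol before the change and of +1.3 kcal/mol after, a move of 1.0 kcal/mol. Taking the counted pairs of the class together, 236 pairs of 163 reactions, the same change of the kind of energy moves a barrier by 0.6 kcal/mol in the median and a pair's gap by 0.5 kcal/mol, sizes without sign; eight of ten gaps move by 1.2 kcal/mol or less; 158 of the pairs have a gap that is called in electronic energy: in free energy the order is kept in 127 of these, turned round in 2 and too close to call in 29; the class's count takes in this pair too. Turning to a further pair of the class, the gap in free energy is usually found within 1.2 kcal/mol of the gap in electronic energy; a barrier by itself moves by 0.6 kcal/mol in the median, more than a gap (0.5 kcal/mol) but less than twice as far; how true the harmonic treatment is lies outside these numbers. With 1.0 kcal/mol, the move of this pair's gap lies within the allowance of 1.2 kcal/mol; and an order that cannot be called in electronic energy is called in free energy: the lower barrier is the difluoromethyl member's.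

How often such an estimate holds was counted on some computed cases of the class; for further cases it may hold less often.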